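Bonds to track in `CC(=O)[C@@:3]12[CH:7]=[CH:1][C@@H:5]([CH2:6][CH2:10]1)[C:8](C#N)=[C:9]2C#N>>CC(=O)[c:3]1[cH:7][cH:1][cH:5][c:8](C#N)[c:9]1C#N.[CH2:6]=[CH2:10]`: C3-C10 and C5-C6, and both of them break. The step drawn here, read from left to right, is a retro-Diels-Alder loss of an alkene from a bicyclooctadiene to an arene. The reactant, `CC(=O)[C@@:3]12[CH:7]=[CH:1][C@@H:5]([CH2:6][CH2:10]1)[C:8](C#N)=[C:9]2C#N`, is a bicyclic cage with C3 and C5 as its bridgeheads, and three two-carbon bridges join them: C7 and C1 make one bridge, C9 and C8 a second, C10 and C6 the third. The product side holds two separate molecules. One is `CC(=O)[c:3]1[cH:7][cH:1][cH:5][c:8](C#N)[c:9]1C#N`, a ring of six carbons carrying an acetyl group and two cyano groups; the other is ethene, `[CH2:6]=[CH2:10]`. No bond forms between atoms that are unbonded in the reactant. Note to self: the changes to write down are in the bonds that stay drawn. C6-C10 joins two methylene carbons by a single bond in the reactant, and it rises to a double bond in ethene. C3, C7, C1, C5, C8 and C9 are the atoms of the arene ring in the product. In the reactant C7-C1 and C8-C9 are drawn double, and C3-C7, C3-C9, C1-C5 and C5-C8 are drawn single; in the product each of them is a bond of the arene ring. As for what sits at these atoms: C3 carries the acetyl group and C5 a hydrogen. C8 and C9 each carry a cyano group. C6 and C10 carry two hydrogens each, and ethene has no substituent. A single level serves throughout, B3LYP-D3(BJ)/def2-SVP in the gas phase, for geometries and harmonic frequencies too; a reaction energy here is the product side's energy less the reactant side's, taken between the separate, relaxed molecules of the two sides; the class is one in which one molecule becomes two. In electronic energy the reaction energy is 1.1 kcal/mol, with zero-point energy -2.9 kcal/mol: this step's correction comes to -4.0 kcal/mol. Every vibration keeps some energy even at absolute zero, its zero-point energy; where one molecule splits, some of its vibrations turn into translation and rotation of the two parts, which takes from the product side's zero-point energy. Taking every class together, over 8,144 computed steps in which one molecule becomes two, none larger than 24 non-hydrogen atoms, the corrections have their median at -3.8 kcal/mol; -5.0 kcal/mol to -2.4 kcal/mol holds four in five; a step of an unknown class can go by this: take 3.8 kcal/mol off its electronic reaction energy, give or take 1.4 kcal/mol. Among 149 counted steps of this class the median correction is -4.4 kcal/mol; -4.9 kcal/mol to -3.6 kcal/mol holds four in five; the step told here stands inside that range. On a further step of the class the estimate of the reaction energy with zero-point energy is its electronic reaction energy less 4.4 kcal/mol, give or take 0.8 kcal/mol, that range's farthest reach from its median; neither margin says how accurate a reaction energy is at this level: each measures the spread of the correction. The coarser rule, worked on this step, gives -2.7 kcal/mol where the calculation has -2.9 kcal/mol: 0.2 kcal/mol apart, inside the coarser rule's margin of 1.4 kcal/mol. By the class's rule the estimate is 1.1 kcal/mol less 4.4 kcal/mol, or -3.3 kcal/mol: a gap of 0.4 kcal/mol to the computed -2.9 kcal/mol, inside that rule's margin of 0.8 kcal/mol; here the coarser rule comes nearer.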